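Student: In `C[N:9]1C[CH:1](C)[O:5][CH:8]1C>>C[CH:8]=[O:5].C[N:9]1C[CH:1]1C`, what has to happen to the ring, and how hard is it?

Tutor: Read the drawn structures before anything else. The reactant `C[CH:1]1C[N:9](C)[CH:8](C)[O:5]1` is a five-membered ring that holds one oxygen and one nitrogen. C8 is bonded to both O5 and N9 and carries a methyl group. C1 is bonded to O5, carries a methyl group of its own, and is bonded to a ring methylene carbon, which in turn is bonded to N9. N9 also bears a methyl group. On the other side stand two molecules: `C[CH:8]=[O:5]`, built from C8 and O5, and the three-membered ring `C[CH:1]1C[N:9]1C`, built from N9, the methylene carbon and C1.

Setting the two drawings side by side gives the list of changes. C1-N9 forms and closes the small ring. C1-O5 breaks, and C8-N9 breaks. C8-O5 rises to a double bond. The four reacting atoms C1, O5, C8 and N9 form a ring of four atoms at the transition state.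

That leaves several questions open. How long are the three forming and breaking bonds at the saddle point? Which of the two breaking bonds has changed further there? And what does the oxygen look like when its bond to C1 is stretched?

The RGD1 data set gives the saddle point and the energies: electronic energies at B3LYP-D3/TZVP in the gas phase, each side as the set optimised it, each molecule on its own. Ours, on the set's geometries, are the bond orders (Wiberg, IAO basis) and the IAO charges, at B3LYP-D3(BJ)/def2-SVP. The set assigned the saddle point to this reaction with a trained classifier, and it reports no path followed from it at a DFT level.

The optimised saddle point has C1-N9 at 2.05 Å and C1-O5 at 2.43 Å and C8-N9 at 1.54 Å at the transition state. For the two breaking bonds, the bond orders speak: the bond order of C1-O5 at the transition state, 0.29, is smaller than that of C8-N9, 0.83. In shares of each bond's own change, C1-O5 has made 70% of its change in bond order at the transition state, while C8-N9 has made 16% of its change in bond order. Set against the new bond, C1-O5 is further along than C1-N9 at the transition state; for that bond itself, C1-N9 has made 41% of its change in bond order at the transition state. The carbonyl partner shows a C8-O5 bond order of 1.21. On the oxygen, the calculation finds O5 with a charge of -0.66 e, next to C8 with a charge of 0.24 e.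

Does the saddle point look like the reactant or like the products? As a whole, the three forming and breaking bonds have made 42% of their change in bond order on average at the transition state, and the saddle point is central.

Now to your second question, how hard it is. The climb comes out as a 71.5 kcal/mol barrier above the reactant. Comparing the two sides yields a 29.7 kcal/mol reaction energy. For the way back, in which the aldehyde and the three-membered ring rebuild the five-membered ring, the computed figure is a 41.8 kcal/mol reverse barrier above the separate products.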